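One group is swapped on the alkene, and nothing else: the methyl group of `C=CC` becomes the trifluoromethyl group of `C=CC(F)(F)F`. Both alkenes meet one partner, `CC/[CH:8]=[N+:6](/C)[O-:3]`, which carries a formal plus on N6 and a formal minus on O3. For the trifluoromethyl member, the reaction as drawn is `CC/[CH:8]=[N+:6](/C)[O-:3].FC(F)(F)[CH:2]=[CH2:5]>>CC[C@@H:8]1[N:6](C)[O:3][C@@H:2](C(F)(F)F)[CH2:5]1`. The methyl member carries the same labels on its reacting atoms.

Reading the drawing, two new bonds form, C8-C5 and O3-C2, and the product closes a ring of five atoms: C8, N6, O3, C2 and C5. C8-N6 drops to a single bond, and C5-C2 drops to a single bond. The varied group stands on C2, an atom that takes on a new bond. C5, its neighbour, is the methylene end of the alkene.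

A group placed directly on a reacting atom raises plain questions. What happens to the barrier? Does the new bond at C2 respond to the swap, or the one at the other end of the alkene? Where does charge sit on the reacting atoms? Does the step end at a different energy?

Start with the barrier. For what comes next, unless something else is named, an energy here is an electronic energy at ωB97M-V/def2-TZVP on geometries from B3LYP-D3(BJ)/def2-SVP in the gas phase and a barrier is counted from the separated molecules. Each member's transition state is the endo one; the exo paths are not compared here. In the calculation, going from the methyl member to the trifluoromethyl member lowers the barrier in electronic energy above the separated molecules at ωB97M-V/def2-TZVP//B3LYP-D3(BJ)/def2-SVP in the gas phase by 3.2 kcal/mol, from 15.3 kcal/mol to 12.1 kcal/mol.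

Now read the two transition states side by side. By bond order is meant the Wiberg bond order in the IAO basis, by charge the IAO charge, at B3LYP-D3(BJ)/def2-SVP. The varied group stands on C2. The bond to ask about next is O3-C2, and the charge on C8 comes along with it: the two members are about the same in the O3-C2 distance and the charge on C8, all at the transition state.

Then comes the new bond at the methylene end, where C8-C5 at the transition state of the methyl member, 2.17 Å, is longer than that bond at the transition state of the trifluoromethyl member, 2.13 Å. As for the position of the saddle point along the path, the transition state is early in both members.

Charges come next, one reacting atom at a time. Start with the atom that bears the group: the charge on C2 at the transition state of the trifluoromethyl member, -0.15 e, is more negative than that at the transition state of the methyl member, -0.06 e. Its neighbour at the methylene end gives the next pair: the charge on C5 at the transition state of the methyl member, -0.34 e, is more negative than that at the transition state of the trifluoromethyl member, -0.31 e. The oxygen of the partner gives a third pair: the charge on O3 at the transition state of the methyl member, -0.46 e, is more negative than that at the transition state of the trifluoromethyl member, -0.42 e.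

Where does the step end in the calculation? The reaction energy in electronic energy between the separate, relaxed molecules of the two sides at ωB97M-V/def2-TZVP//B3LYP-D3(BJ)/def2-SVP in the gas phase for the methyl member, -34.7 kcal/mol, and that for the trifluoromethyl member, -34.4 kcal/mol, are about the same.

To see how far the effect hangs on the method, take the computed barriers from the method that gave the geometries: the barrier in electronic energy above the separated molecules at B3LYP-D3(BJ)/def2-SVP in the gas phase for the trifluoromethyl member, 5.7 kcal/mol, is lower than that for the methyl member, 10.0 kcal/mol.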